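Right, I start at the reactant end of the path, with the two molecules as drawn. The azide is `FC(F)(F)c1ccc([N:5]=[N+:4]=[N-:7])cc1`. The alkene is `CNC(=O)[CH:2]=[CH2:9]`.

I read the azide chain first. N5 carries the aryl ring. N4 stands in the middle and bears the formal plus charge. N7 is the open end of the chain and bears the formal minus charge. The aryl ring holds the trifluoromethyl group at the para position. Now the alkene. C2 carries the methylamide group and one hydrogen. C9 is the methylene end. Good, I have both partners straight.

As drawn, from left to right, this step is a 1,3-dipolar cycloaddition of an azide to an alkene.

Now I look at where the atoms must go. The product is `CNC(=O)[C@H:2]1[N:5](c2ccc(C(F)(F)F)cc2)[N:4]=[N:7][CH2:9]1`. I walk around its ring: N5, N4, N7, C9, C2, and back to N5. That makes five ring atoms. N5-C2 forms. N7-C9 forms. Those are the two new bonds, and both close the same ring. C2-C9 drops to a single bond. N5-N4 drops to a single bond. The aryl ring stays on N5, and the methylamide group stays on C2. That is my list of changes, and I commit to it.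

What is still open? I write the questions down. Where on the path does the transition state lie? How high does it stand? How many stages does the path have? What do the two atom pairs that carry the new bonds look like along the way? Where does each new bond reach the midpoint of its change? And what energy separates the two ends of the path?

I fix my terms before I walk the path. What follows is electronic energy at B3LYP-D3(BJ)/def2-SVP in the gas phase wherever nothing else is named, with each barrier counted from the complex of the two partners. The bond orders are of Wiberg's kind, in the IAO basis.

I begin with the two atom pairs, N5 with C2 and N7 with C9. 1% into the stretch of the path in which the bonds change, the electronic energy at B3LYP-D3(BJ)/def2-SVP in the gas phase stands at 7.5 kcal/mol above the complex of the two partners; N5-C2 is 2.59 Å long (bond order 0.05), N7-C9 is 2.60 Å long (0.06).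

Now I go to the top of the climb. The transition state comes at 45% of the stretch of the path in which the bonds change. The same two atom pairs are what I check at this spot. 45% into the stretch of the path in which the bonds change, the electronic energy at B3LYP-D3(BJ)/def2-SVP in the gas phase stands at 18.1 kcal/mol above the complex of the two partners; N5-C2 is 2.19 Å long (bond order 0.31), N7-C9 is 2.05 Å long (0.42).

Next comes the height of that saddle point. The calculation assigns it an 18.1 kcal/mol barrier in electronic energy above the complex of the two partners at B3LYP-D3(BJ)/def2-SVP in the gas phase, and beside it stands a 22.6 kcal/mol barrier in electronic energy above the complex of the two partners at ωB97M-V/def2-TZVP//B3LYP-D3(BJ)/def2-SVP in the gas phase.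

That gives me the height. Now I place the saddle point on the scale of the bond changes. Judged by how far the bond changes have come, the transition state is early. I also want the count of stages. The path has a single stage.

Where does each new bond reach its midpoint? N5-C2 reaches half of its change at 60% of the stretch of the path in which the bonds change, and N7-C9 reaches half of its change at 50% of that stretch.

I go on past the top and check the same two atom pairs once more. 77% into the stretch of the path in which the bonds change, the electronic energy at B3LYP-D3(BJ)/def2-SVP in the gas phase stands at 5.3 kcal/mol above the complex of the two partners; N5-C2 is 1.89 Å long (bond order 0.66), N7-C9 is 1.65 Å long (0.85).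

One caution: the point at 77% of that stretch is not the path's end: its energy stands 27.0 kcal/mol above the minimum at the product end of the path. The calculation assigns the whole step a reaction energy in electronic energy between the minima at the two ends of the path at B3LYP-D3(BJ)/def2-SVP in the gas phase that comes to -21.7 kcal/mol.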